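`C[C@:8]1(c2ccc(Cl)cc2)[CH:5]=[CH:3][S:4]1`

Look first at what stands on the reacting atoms. C8 carries a methyl group and a chlorinated phenyl ring, and it is bonded to S4 and C5. C3 and C5 each carry one hydrogen and are joined by the double bond, while S4 links C3 back to C8. The ring of the reactant holds four atoms, one of them sulfur. The reaction as drawn is `C[C@:8]1(c2ccc(Cl)cc2)[CH:5]=[CH:3][S:4]1>>C/[C:8](c1ccc(Cl)cc1)=[CH:5]/[CH:3]=[S:4]`. S4-C8 breaks, S4-C3 rises to a double bond, C5-C8 rises to a double bond, and C3-C5 drops to a single bond. As drawn, from left to right, this step is a four-electron ring opening of a 2H-thiete.

What has to be known here? How high is the barrier to this change, and does the step end above or below its start? A sceptic asks something else as well: when someone quotes "the barrier", which barrier is meant? How far does the number move with the kind of energy, with the method, with the surroundings?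

The convention comes before any value. What follows is electronic energy at ωB97M-V/def2-TZVP on geometries from B3LYP-D3(BJ)/def2-SVP in the gas phase wherever nothing else is named, with each barrier counted from the reactant at its lowest located minimum. For the bare electronic energy, the calculation arrives at a 28.4 kcal/mol barrier in electronic energy above the reactant at its lowest located minimum at ωB97M-V/def2-TZVP//B3LYP-D3(BJ)/def2-SVP in the gas phase.

Does that number stand once the vibrations count? With them included, the step has a 26.8 kcal/mol barrier in electronic energy with zero-point energy above the reactant at its lowest located minimum at ωB97M-V/def2-TZVP//B3LYP-D3(BJ)/def2-SVP in the gas phase. The next quantity is the heat taken up at constant pressure on the way from the starting structure to the saddle point. For this step the value is a 26.9 kcal/mol barrier in enthalpy above the reactant at its lowest located minimum at ωB97M-V/def2-TZVP//B3LYP-D3(BJ)/def2-SVP in the gas phase. Free energy brings choices of its own, and the harmonic treatment yields a 26.6 kcal/mol barrier in free energy (harmonic, 1 atm) above the reactant at its lowest located minimum at ωB97M-V/def2-TZVP//B3LYP-D3(BJ)/def2-SVP in the gas phase. With the low modes handled separately and the standard state changed, the step has a 26.5 kcal/mol barrier in free energy (low modes after Grimme, 1 M) above the reactant at its lowest located minimum at ωB97M-V/def2-TZVP//B3LYP-D3(BJ)/def2-SVP in the gas phase.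

So far the method has stayed fixed. What happens when the method alone is exchanged? Keeping the structures of the saddle point and of the minima on both sides as B3LYP-D3(BJ)/def2-SVP gave them, the barrier in electronic energy above the reactant at its lowest located minimum in the gas phase is 19.6 kcal/mol at B3LYP-D3(BJ)/def2-SVP, 27.2 kcal/mol at M06-2X/6-311+G(d,p), 27.3 kcal/mol at M06-2X/6-31G(d), 24.2 kcal/mol at PBE0-D3(BJ)/def2-SVP and 28.4 kcal/mol at ωB97M-V/def2-TZVP. Two of these exchanges can be stated as shifts of their own. Going from B3LYP-D3(BJ)/def2-SVP to PBE0-D3(BJ)/def2-SVP//B3LYP-D3(BJ)/def2-SVP, in electronic energy in the gas phase, raises the barrier, counted from the reactant at its lowest located minimum, by 4.6 kcal/mol. Going from B3LYP-D3(BJ)/def2-SVP to M06-2X/6-311+G(d,p)//B3LYP-D3(BJ)/def2-SVP, in electronic energy in the gas phase, raises the barrier, counted from the reactant at its lowest located minimum, by 7.6 kcal/mol.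

One question about the barrier remains: what does a continuum around the molecule do to it? Going from the gas phase to a conductor-like polarizable continuum model of toluene at B3LYP-D3(BJ)/def2-SVP, in electronic energy, lowers the barrier, counted from the reactant at its lowest located minimum, by 1.1 kcal/mol, and going from the gas phase to a conductor-like polarizable continuum model of acetonitrile at B3LYP-D3(BJ)/def2-SVP, in electronic energy, lowers the barrier, counted from the reactant at its lowest located minimum, by 2.3 kcal/mol.

Where, then, does the step lead? The step has a -1.6 kcal/mol reaction energy in electronic energy between the minima at the two ends of the path at ωB97M-V/def2-TZVP//B3LYP-D3(BJ)/def2-SVP in the gas phase. It also has a -7.7 kcal/mol reaction energy in electronic energy between the minima at the two ends of the path at B3LYP-D3(BJ)/def2-SVP in the gas phase.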